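`C=C[C:9]#[N+:7][O-:8].CCN(C)[C:4]#[N:6]`

The ring in which the bonds change holds five atoms, C9, N7, O8, C4 and N6, and they come from the two molecules of this reaction: `C=C[C:9]#[N+:7][O-:8].CCN(C)[C:4]#[N:6]>>C=C[c:9]1[n:7][o:8][c:4](N(C)CC)[n:6]1`. One molecule is a nitrile oxide. Its chain runs from C9, triple-bonded to N7, to O8, which is singly bonded to N7 and ends the chain; N7 carries a formal positive charge and O8 a formal negative charge. C9 bears a vinyl group, whose terminal carbon is a methylene end. The other molecule is a cyanamide. In its cyano group, C4 is triple-bonded to N6, and N6 bears no further group. C4 bears an amine nitrogen that carries one methyl and one ethyl group. Two bonds form between the molecules: C9-N6 forms at one side of the ring, and O8-C4 forms at the other. C9-N7 and N6-C4, each triple in its reactant, stand as double bonds in the product. The new ring holds two carbons, two nitrogens and one oxygen, carries no formal charges, and has the vinyl group on C9 and the amine nitrogen on C4.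

As drawn, this reaction is a 1,3-dipolar cycloaddition of a nitrile oxide to a nitrile; a card (the numbers of one class's reactions, counted together) of that class is counted over 33 such reactions that we have computed ourselves; all of them pair a nitrile oxide with a nitrile whose cyano group stands on a saturated carbon or an aromatic ring, a cyanoformate ester, a carbamoyl cyanide, a sulfonyl cyanide, or an N,N-disubstituted cyanamide; each holds 8 to 11 non-hydrogen atoms in all. Energies are electronic energies at ωB97M-V/def2-TZVP//B3LYP-D3(BJ)/def2-SVP in the gas phase; a barrier counts from the separated molecules. Eight of ten barriers of the card lie between 8.6 kcal/mol and 14.1 kcal/mol; the median is 10.7 kcal/mol. The card checks itself: one member is left out and estimated by the median of the rest, and so each in turn; the mean miss is 1.8 kcal/mol, and 61% of the members are met within two kcal/mol. For this reaction, left out of the count, the card says 10.8 kcal/mol. This reaction's own calculation finds a barrier of 10.5 kcal/mol. That lies inside the span of the card's middle eight tenths. At 0.3 kcal/mol too high, the estimate's miss is smaller than the card's mean error of 1.8 kcal/mol. At the saddle point, C9-N6 spans 1.97 Å to 2.09 Å over the card's middle eight tenths, is estimated at 2.03 Å and calculated at 2.02 Å; O8-C4 spans 2.19 Å to 2.51 Å over the card's middle eight tenths, is estimated at 2.27 Å and calculated at 2.43 Å.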